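`C#C/[CH:6]=[N:2]/O.[OH2:1]`

The reacting carbon C6 bears one hydrogen and an ethynyl group, and it is double-bonded to N2. N2 carries a hydroxyl group. The partner is a single water molecule, in which O1 bears H1. The reaction as drawn is `C#C/[CH:6]=[N:2]/O.[OH2:1]>>C#C[CH2:6][N:2](O)[OH:1]`. In this step C6-H1 forms, N2-O1 forms and O1-H1 breaks, and C6-N2 drops to a single bond. The atoms C6, N2, O1 and H1 make up a ring of four atoms at the transition state.

The forecaster reasoned that this four-center arrangement would be a demanding one for a single water acting as oxygen donor and hydrogen donor, with no second molecule to relay the hydrogen. The forecaster thought the polarization of the double bond would send the hydroxyl to carbon and the hydrogen to nitrogen. Binding O1 to N2 and H1 to C6 should therefore add to the cost. The forecaster judged that the product would lack strong stabilization, so the transition state should be late and lie toward the product side. The forecaster expected N2-O1 to change before O1-H1. The lag of the hydrogen should be no separate event, so the path should run through one transition state in a single stage.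

Now the calculation. For the numbers along the path, unless something else is named, an energy here is an electronic energy at B3LYP-D3(BJ)/def2-SVP in the gas phase, and a barrier is counted from the complex of the two partners. For the bonds, charges are IAO charges and bond orders are Wiberg bond orders in the IAO basis.

Attention goes to H1 and O1, where 24% into the stretch of the path in which the bonds change, the electronic energy at B3LYP-D3(BJ)/def2-SVP in the gas phase stands at 60.5 kcal/mol above the complex of the two partners; C6-H1 is 1.60 Å long (bond order 0.12), N2-O1 is 2.00 Å long (0.21), O1-H1 is 1.03 Å long (0.73). Where does the transition state lie? The transition state lies at 41% of the stretch of the path in which the bonds change. The saddle point carries a barrier in electronic energy above the complex of the two partners at B3LYP-D3(BJ)/def2-SVP in the gas phase that comes to 83.8 kcal/mol. Beside it stands a barrier in electronic energy above the complex of the two partners at ωB97M-V/def2-TZVP//B3LYP-D3(BJ)/def2-SVP in the gas phase that comes to 86.6 kcal/mol. Turning to the height of that saddle point, the blind forecast of 58.0 kcal/mol for the barrier in electronic energy above the complex of the two partners at B3LYP-D3(BJ)/def2-SVP in the gas phase was 25.8 kcal/mol too low. The blind forecast that the transition state would be late does not hold: judged by how far the bond changes have come, the transition state is central.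

Do the bonds change together or one after the other? C6-H1 and N2-O1 are about equally far along at the transition state, and at the transition state, O1-H1 and C6-H1 are about equally far along. Along the path, C6-H1 reaches half of its change at 39% of the stretch of the path in which the bonds change, N2-O1 reaches half of its change at 40% of that stretch, and O1-H1 reaches half of its change at 37% of that stretch. As for the sequence, the blind forecast that N2-O1 would change before O1-H1 along the path stays open: the calculation does not settle it. The forecast that the path would run in one stage holds: the path runs in one stage.

Then the bonds to look at are N2-O1 and O1-H1, where 98% into the stretch of the path in which the bonds change, the electronic energy at B3LYP-D3(BJ)/def2-SVP in the gas phase stands at 49.4 kcal/mol above the complex of the two partners; C6-H1 is 1.10 Å long (bond order 0.90), N2-O1 is 1.66 Å long (0.86), O1-H1 is 2.08 Å long (0.02). At 98% of that stretch the path is not yet at its end: the energy there lies 15.1 kcal/mol above the minimum at the product end of the path. The calculation gives a reaction energy in electronic energy between the minima at the two ends of the path at B3LYP-D3(BJ)/def2-SVP in the gas phase that comes to 34.3 kcal/mol.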